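Bonds to make and break in `Clc1ccc[c:3]([CH-:6][O:4][CH2:9][CH:7]=[CH2:2])c1>>Clc1ccc[c:3]([C@H:6]([CH2:2][CH:7]=[CH2:9])[O-:4])c1`: C2-C6 forms and C9-O4 breaks. The step drawn here, read from left to right, is a [2,3]-Wittig rearrangement. Reading the left side: C6 carries the formal negative charge and is bonded to O4 and to the chlorinated aryl ring through C3. O4 holds the allyl chain, which runs C9, C7, C2, with the double bond between C7 and C2. On the right side, C6 holds C2, O4 carries the negative charge, and the double bond lies between C7 and C9. So C2-C7 drops to a single bond and C7-C9 rises to a double bond.

The saddle point and the minima on both sides were optimised at B3LYP-D3(BJ)/def2-SVP, and every other level here is a single point on those structures. How high is the climb from the reactant to that saddle point, level by level? How much energy separates the reactant from the product? And how far does each single point lie from the level that found the structures?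

The level is B3LYP-D3(BJ)/def2-SVP in the gas phase, the energies are given in electronic energy and a barrier is counted from the reactant at its lowest located minimum, unless something else is named.

Start with the level that found the structures, which gives a barrier of 5.8 kcal/mol in electronic energy above the reactant at its lowest located minimum at B3LYP-D3(BJ)/def2-SVP in the gas phase. Two single points come next, each with its own functional and the same basis set. For this anion, the first of the pair comes to a barrier of 11.8 kcal/mol in electronic energy above the reactant at its lowest located minimum at M06-2X/def2-TZVP//B3LYP-D3(BJ)/def2-SVP in the gas phase. The second of the pair comes to a barrier of 7.3 kcal/mol in electronic energy above the reactant at its lowest located minimum at PBE0-D3(BJ)/def2-TZVP//B3LYP-D3(BJ)/def2-SVP in the gas phase. The last three single points share one functional and differ in basis set. Taking the basis sets in turn, the saddle point stands at a barrier of 12.1 kcal/mol in electronic energy above the reactant at its lowest located minimum at ωB97X-D/def2-SVP//B3LYP-D3(BJ)/def2-SVP in the gas phase. The next basis set gives a barrier of 11.2 kcal/mol in electronic energy above the reactant at its lowest located minimum at ωB97X-D/def2-TZVP//B3LYP-D3(BJ)/def2-SVP in the gas phase. The final one on my list gives a barrier of 10.6 kcal/mol in electronic energy above the reactant at its lowest located minimum at ωB97X-D/6-311+G(d,p)//B3LYP-D3(BJ)/def2-SVP in the gas phase.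

Now the other end of the path, with the negative charge on O4. The level that found the structures gives a reaction energy of -19.1 kcal/mol in electronic energy between the reactant and the product, each at its lowest located minimum at B3LYP-D3(BJ)/def2-SVP in the gas phase. The pair of single points gives a reaction energy of -20.4 kcal/mol in electronic energy between the reactant and the product, each at its lowest located minimum at M06-2X/def2-TZVP//B3LYP-D3(BJ)/def2-SVP in the gas phase and a reaction energy of -22.4 kcal/mol in electronic energy between the reactant and the product, each at its lowest located minimum at PBE0-D3(BJ)/def2-TZVP//B3LYP-D3(BJ)/def2-SVP in the gas phase. The three with the shared functional give a reaction energy of -20.6 kcal/mol in electronic energy between the reactant and the product, each at its lowest located minimum at ωB97X-D/def2-SVP//B3LYP-D3(BJ)/def2-SVP in the gas phase, a reaction energy of -23.6 kcal/mol in electronic energy between the reactant and the product, each at its lowest located minimum at ωB97X-D/def2-TZVP//B3LYP-D3(BJ)/def2-SVP in the gas phase and a reaction energy of -25.4 kcal/mol in electronic energy between the reactant and the product, each at its lowest located minimum at ωB97X-D/6-311+G(d,p)//B3LYP-D3(BJ)/def2-SVP in the gas phase.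

Back to the saddle point for the last question, taking the single points in the same order as before. With B3LYP-D3(BJ)/def2-SVP as the reference, M06-2X/def2-TZVP//B3LYP-D3(BJ)/def2-SVP gives a barrier, counted from the reactant at its lowest located minimum, that is 6.0 kcal/mol higher, in electronic energy in the gas phase. For the second of the pair, with B3LYP-D3(BJ)/def2-SVP as the reference, PBE0-D3(BJ)/def2-TZVP//B3LYP-D3(BJ)/def2-SVP gives a barrier, counted from the reactant at its lowest located minimum, that is 1.5 kcal/mol higher, in electronic energy in the gas phase. Turning to the three with the shared functional, with B3LYP-D3(BJ)/def2-SVP as the reference, ωB97X-D/def2-SVP//B3LYP-D3(BJ)/def2-SVP gives a barrier, counted from the reactant at its lowest located minimum, that is 6.3 kcal/mol higher, in electronic energy in the gas phase. On to the next basis set: with B3LYP-D3(BJ)/def2-SVP as the reference, ωB97X-D/def2-TZVP//B3LYP-D3(BJ)/def2-SVP gives a barrier, counted from the reactant at its lowest located minimum, that is 5.4 kcal/mol higher, in electronic energy in the gas phase. And for the final one, with B3LYP-D3(BJ)/def2-SVP as the reference, ωB97X-D/6-311+G(d,p)//B3LYP-D3(BJ)/def2-SVP gives a barrier, counted from the reactant at its lowest located minimum, that is 4.8 kcal/mol higher, in electronic energy in the gas phase.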